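`CC(C)(C)O[C@H:5]([CH2:4][CH:7]=[CH2:3])[CH:6]=[CH2:8]`

A tert-butoxy group sits on C5, the one carbon among the reacting atoms that bears oxygen, in the reaction `CC(C)(C)O[C@H:5]([CH2:4][CH:7]=[CH2:3])[CH:6]=[CH2:8]>>CC(C)(C)O/[CH:5]=[CH:6]/[CH2:8][CH2:3][CH:7]=[CH2:4]`. The step drawn here, read from left to right, is a Cope rearrangement. The reactant is the tert-butyl ether of a secondary alcohol. C5 is its stereocentre and carries one hydrogen, the ether oxygen, a vinyl group made of C6 and C8, and an allyl group made of C4, C7 and C3. The two carbon-carbon double bonds are C6-C8 and C3-C7, with C8 and C3 as their methylene ends. C6 and C7 each bear one hydrogen, and C4 is a methylene group between C7 and C5. Read along the chain C3, C7, C4, C5, C6, C8, the two double bonds stand at the two ends of six carbons, and C4-C5 is the single bond at the centre. The tert-butyl group stands outside this chain, joined to C5 through the oxygen. In the step, C3-C8 forms between the two methylene ends and C4-C5 breaks. C7-C4 rises to a double bond and C5-C6 rises to a double bond, while C3-C7 drops to a single bond and C6-C8 drops to a single bond. The product is an open-chain enol ether. C5 now bears the oxygen and one hydrogen in a double bond to C6, drawn trans, with the oxygen and C8 on opposite sides. The new bond makes C8 and C3 two adjacent methylene groups, and C4 is now the methylene end of a terminal double bond to C7. At the saddle point of the calculation, the reacting atoms form a ring of six atoms in a boat shape. Electronic energies in the gas phase, barriers from the reactant at its lowest located minimum; both levels on geometries from B3LYP-D3(BJ)/def2-SVP. -1.9 kcal/mol: by so much this step's barrier moves from B3LYP/def2-SVP, 39.8 kcal/mol, to B3LYP-D3(BJ)/def2-SVP, 37.9 kcal/mol. Over 506 steps of the class, computed alike, that change has a median of -2.6 kcal/mol; its middle eight tenths run from -5.0 kcal/mol to -1.6 kcal/mol: this step lies inside that span. What to allow for on a next step of this class computed alike: 2.4 kcal/mol around the barrier at B3LYP/def2-SVP with the class's median added, as in eight of ten or more of these steps. For this step too the sum came within the allowance: 37.2 kcal/mol, 0.7 kcal/mol from its barrier at B3LYP-D3(BJ)/def2-SVP.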